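How high is the barrier for this diazo compound to close its ring, and how far does that number depend on where the reaction is run?

Begin with the reactant as labelled, `N#CC[C:4]([CH:8]=[CH2:5])=[N+:1]=[N-:9]`. C4 is the diazo carbon, and three things sit on it: a cyanomethyl group, a vinyl group and the two nitrogens. N1 is the inner nitrogen, with a formal positive charge, and N9 is the terminal one, with a formal negative charge. The vinyl group is joined to C4 through C8, which bears one hydrogen, and it ends in C5, a methylene end with two hydrogens. C8 therefore stands between C4 and C5 and is bonded to both. The methylene carbon of the cyanomethyl group is joined to C4 and to the cyano group, and the cyano triple bond is the same on both sides of the arrow.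

Now read along the chain N9, N1, C4, C8, C5: it has five atoms. N9 and C5 are its two ends, so joining them closes a ring. The product is `N#CC[C:4]1=[CH:8][CH2:5][N:9]=[N:1]1`. Its drawn structure holds a five-membered ring with the two nitrogens adjacent, and the cyanomethyl group sits on the ring carbon bonded to nitrogen.

Go through the two drawings bond by bond. C5-N9 forms, and it is the one new bond. The double bond of the vinyl group no longer stands between the same two carbons: in the product it lies next to the ring nitrogen, on C4. N1-N9 is drawn as a double bond on both sides. The formal charges on N1 and N9 are absent from the product as drawn. Only one molecule stands on either side of the arrow, so the ring forms within it. That leaves the height of the barrier.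

Each number in a solvent rests on single points at the gas-phase geometries, in electronic energy at B3LYP-D3(BJ)/def2-SVP, and is set against the gas phase; the barrier is counted from the minimum at the reactant end of the path; up to 0.5 kcal/mol counts as about the same. In the calculation, the closure between N9 and C5 has a barrier of 23.9 kcal/mol in the gas phase. The conductor-like model raises the barrier by 0.8 kcal/mol in acetonitrile and raises it by 0.4 kcal/mol in toluene: the second counts as about the same as in the gas phase. SMD raises the barrier by 0.1 kcal/mol in acetonitrile and lowers it by 0.2 kcal/mol in toluene: both count as about the same as in the gas phase. For acetonitrile SMD leaves the barrier 0.7 kcal/mol below the conductor-like model's, the larger of the two gaps between the models. Charges are IAO charges. The labelled atoms are the diazo carbon C4, its two nitrogens N1 and N9, and the vinyl carbons C8 and C5, and at them C5-N9 forms, C5-C8 and C4-N1 drop to single bonds and C4-C8 rises to a double bond. Signs aside, the labelled atoms bear 0.27 e less charge at the transition state than at the reactant end of the path. In every 100 steps computed alike whose labelled atoms bear over 0.10 e less charge, signs aside, at the transition state, acetonitrile in the conductor-like model lowers the barrier in 31, raises it in 34 and leaves it about the same in 35: this step belongs to the 34 with the higher barrier; in SMD acetonitrile leaves this step's barrier about the same.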